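`O=C(C(F)(F)F)[C:9]#[N+:3][S-:5].C1CC[C:8](=[O:4])C1`

Read from the drawing, a trifluoroacetyl group sits on C9, and the two ring methylene groups of cyclopentanone flank C8: `O=C(C(F)(F)F)[C:9]#[N+:3][S-:5].C1CC[C:8](=[O:4])C1>>O=C(C(F)(F)F)[C:9]1=[N:3][S:5][C:8]2(CCCC2)[O:4]1`. The step drawn here, read from left to right, is a 1,3-dipolar cycloaddition of a nitrile sulfide to a carbonyl group. The nitrile sulfide is a chain of three atoms, with C9 triply bonded to N3 and N3 singly bonded to S5; the formal positive charge stands on N3 and the formal negative charge on S5. The carbonyl carbon of the trifluoroacetyl group is bonded directly to C9, and the three fluorine atoms of that group stand on the adjacent trifluoromethyl carbon. Cyclopentanone contributes its carbonyl group, with C8 double-bonded to O4; C8 is a member of the five-membered carbocycle and bears no hydrogen. Two bonds form: C9-O4 is a new bond between the nitrile carbon and the carbonyl oxygen, and S5-C8 is a new bond between the sulfur and the carbonyl carbon. O4-C8 drops to a single bond. C9-N3 is drawn triple in the reactant and double in the product. The product as drawn carries no formal charges. Its new ring has five members, C9, N3, S5, C8 and O4. C8 is the spiro centre shared with the carbocycle, bonded to O4, S5 and two methylene carbons. C9 bears the trifluoroacetyl group in the product.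

Barriers are heights above the separated molecules; all barriers rest on electronic energies from B3LYP-D3(BJ)/def2-SVP; every structure stays as optimised in the gas phase; a solvent model changes the energy alone. This step's barrier stands at 4.1 kcal/mol in the gas phase and at 4.9 kcal/mol in a conductor-like polarizable continuum model of toluene: a change of +0.8 kcal/mol. Among the steps counted for the class, 52 in all, this change of medium moves the barrier by +1.9 kcal/mol in the median; +1.2 kcal/mol to +2.7 kcal/mol covers eight of ten steps; this step is one of the counted; it lies below that span. As for a further step of this class, the estimate of the barrier in the conductor-like model of toluene is the value in the gas phase plus 1.9 kcal/mol; the margin that goes with the estimate is 0.8 kcal/mol, the span's greatest distance from the median; the margin is as wide as the shift scatters in the class and says nothing of a model's accuracy. Worked through for this step, 4.1 kcal/mol plus 1.9 kcal/mol equals 6.0 kcal/mol, beside 4.9 kcal/mol computed in the conductor-like model of toluene, so that 1.1 kcal/mol lies between the two, outside the margin; without the 1.9 kcal/mol of the rule the gap is 0.8 kcal/mol, the smaller of the two: here the 1.9 kcal/mol takes the estimate further off.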